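The bonds to make and break can be read from the drawn step, `O=C1C[C@@H](c2cc(c(cc2)O)-c2c(OC[CH:2]=[CH2:3])[c:9]cc(c2)[C@@H]2Oc3cc(O)ccc3C(=O)C2)Oc2cc(O)ccc21>>Oc1cc2c(cc1)C(C[C@H](O2)c1cc(-c2c3OC[C@@H:2]([c:9]3cc(c2)[C@@H]2Oc3c(ccc(c3)O)C(C2)=O)[CH2:3])c(O)cc1)=O`: C2-C9 forms, no bond breaks, and C3-C2 becomes a single bond. The change drawn is an attack of an aryl radical on an allyl group that closes a five-membered ring. C9 is the ring carbon that carries the unpaired electron in the reactant, and it bears no hydrogen. One neighbour of C9 is a ring carbon with a hydrogen; the other neighbour bears the ether oxygen. That oxygen is joined through a methylene group to C2, the inner carbon of the alkene. C3 is the terminal methylene of the alkene, and in the product it carries the unpaired electron. The next ring carbon beyond the one with the oxygen bears the second aryl ring with its hydroxyl group, and the first ring also holds a bicyclic ketone substituent. Neither of these groups sits on a reacting atom. How close do C2 and C9 come at the transition state, and how far has C3-C2 stretched there? The alkene in the reactant shows C3-C2 at 1.32 Å at the path's reactant end. The transition state has a C2-C9 length of 2.33 Å at the saddle point alongside a C3-C2 distance of 1.34 Å in the transition structure. In the product, the new ring bond and the former double bond show C2-C9 measuring 1.52 Å at the product end of the path and a C3-C2 distance of 1.48 Å at the product end. What does this step cost in energy? Both energies and geometries come from OrbMol v2, which is a neural network potential. As for the energies, numbers mean gas-phase electronic energy, counted from the reactant-side minimum. How high is the climb to the transition state? The calculation yields a barrier that comes to 2.4 kcal/mol. And what separates the two sides of the step? The closure comes with a -34.6 kcal/mol reaction energy from start to end of the path. The barrier belongs to a single initial conformer. The potential imitates ωB97M-V with def2-TZVPD.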